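What could a forecaster see here, and what could it not? The forecaster saw the structures, the bonds that change, the level and the medium, and it saw no number of the calculation. The step is drawn as `NC(=O)[NH:1][CH:4]=O>>[H][H].NC(=O)[N:1]=[C:4]=O`. The formyl carbon C4 carries H4, and N1, which stands between the two carbonyl carbons, carries H1. H1-H4 forms while C4-H4 and N1-H1 break, and N1-C4 rises to a double bond. From so little, what can be argued, and what has to be looked up?

The forecaster reasoned that two strong bonds must break in a tight four-center arrangement. The forecaster judged that the formyl hydrogen would have no useful hydridic character, and it thought the polarity match with the hydrogen on N1 would be weak. The forecaster concluded that the carbamoyl group would do little to soften the barrier, and it guessed a figure for that barrier. Departure of H4 from carbon was thought to be the hardest part, so C4-H4 should stretch well beyond its normal length. The forecaster reasoned that the new bond must be largely built before the descent to products, so H1-H4 should already be short. With both breaking bonds elongated and the new bond nearly made, the transition state should be late.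

Each of these claims needs a number to test it, and the height of the climb comes first. A height means nothing until its terms are fixed. What follows is electronic energy at M06-2X/def2-TZVP on geometries from B3LYP-D3(BJ)/def2-SVP in the gas phase wherever nothing else is named, with each barrier counted from the minimum at the reactant end of the path. How high, then, is the saddle point, and how much does the answer depend on the method? In the calculation, the barrier in electronic energy above the minimum at the reactant end of the path in the gas phase, always with the saddle point and the minima on both sides as optimised at B3LYP-D3(BJ)/def2-SVP, comes to 75.8 kcal/mol at B3LYP-D3(BJ)/def2-SVP, 78.7 kcal/mol at ωB97M-V/def2-TZVP and 80.3 kcal/mol at M06-2X/def2-TZVP. The blind forecast of 78.0 kcal/mol for the barrier in electronic energy above the minimum at the reactant end of the path at M06-2X/def2-TZVP//B3LYP-D3(BJ)/def2-SVP in the gas phase lies 2.3 kcal/mol under the calculated value. And where does the path end, once the hydrogen molecule has left? The calculation arrives at a reaction energy of 17.6 kcal/mol in electronic energy between the minima at the two ends of the path at M06-2X/def2-TZVP//B3LYP-D3(BJ)/def2-SVP in the gas phase.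

Now the geometry. At the transition state the reacting atoms form a ring of four atoms. What has happened at the carbon end of that ring? The optimised structures have a C4-H4 distance of 1.12 Å at the reactant end of the path and a C4-H4 distance of 1.51 Å at the transition state. The forecast of 1.45 Å for C4-H4 is 0.06 Å shorter than the calculated value and counts as a hit. The nitrogen end needs the same check, and there the computed path has an N1-H1 distance of 1.02 Å at the reactant end of the path and an N1-H1 distance of 1.37 Å at the transition state. What about the contact between the two hydrogens? The path closes with an H1-H4 distance of 0.76 Å at the product end of the path, and the saddle point has an H1-H4 distance of 1.02 Å at the transition state. The forecast of 1.02 Å for H1-H4 is exactly the calculated value and counts as a hit.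

Distances alone leave open how much of each bond is really gone or made, and a measure of that has to be defined. By bond order is meant the Wiberg bond order in the IAO basis, by charge the IAO charge, at B3LYP-D3(BJ)/def2-SVP. The saddle point carries an H1-H4 bond order of 0.34 at the transition state, a C4-H4 bond order of 0.38 and an N1-H1 bond order of 0.35. The link between nitrogen and carbon stands at an N1-C4 bond order of 1.43. How far has each bond travelled from its starting value? H1-H4 has made 34% of its change in bond order. C4-H4 has made 58% of its change in bond order, and N1-H1 has made 61% of its change in bond order. C4-H4 is further along than H1-H4 at the transition state, and N1-H1 is further along than H1-H4 at the transition state. Is there any sign of a pause along the way? Along the path the bonds change in one stage, and along the path N1-H1 and C4-H4 change together. The calculation assigns the step a synchronicity of 0.84 at the transition state. One question remains: where on the path does the saddle point stand? On average the three forming and breaking bonds stand at 51% of their change in bond order at the transition state. The blind forecast that the transition state would be late does not hold: this is a central transition state.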